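At the reactant end of the path two separate molecules lie side by side. One is `C[C:9]#[N+:4][CH2-:5]`, in which the methylene carbon C5 carries the formal negative charge, the nitrogen N4 the positive one, and C9 is drawn with a triple bond to N4 and bears a methyl group. The other is the alkyne `C[C:6]#[C:8]Br`, with a methyl group on C6 and the bromine on C8.

What must happen to reach `C[C:9]1=[N:4][CH2:5][C:6](C)=[C:8]1Br`? The product is a ring of five atoms, made up of C9, N4, C5, C6 and C8. Two bonds form: C9-C8 closes on the side of the bromine, and C5-C6 closes on the side of the alkyne's methyl group. The drawn charges on N4 and C5 are gone in the product, and the bromine ends up next to C9.

Three things are open. Where on the path does the transition state lie? How high is it? And how do the two new bonds stand relative to each other there?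

Before any bond order is quoted, a convention is needed: charges are IAO charges and bond orders are Wiberg bond orders in the IAO basis. For the energies, what follows is electronic energy at B3LYP-D3(BJ)/def2-SVP in the gas phase wherever nothing else is named, with each barrier counted from the complex of the two partners.

The place to look is the top of the climb, at the two gaps between the molecules. In the calculation, the transition state lies at 24% of the stretch of the path in which the bonds change. Judged by how far the bond changes have come, the transition state is early.

What do the atoms look like right beside that point? The two carbon-carbon distances and their bond orders are the things to read: 25% into the stretch of the path in which the bonds change, the electronic energy at B3LYP-D3(BJ)/def2-SVP in the gas phase stands at 11.3 kcal/mol above the complex of the two partners; C9-C8 is 2.40 Å long (bond order 0.20), C5-C6 is 2.71 Å long (0.16).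

How do the two new bonds compare at the top? C9-C8 and C5-C6 are about equally far along at the transition state. Is there any pause on the way, a stretch in which one set of bonds rests? The computed path says that along the path the bonds change in one stage.

Now the height. The top of the computed path corresponds to an 11.4 kcal/mol barrier in electronic energy above the complex of the two partners at B3LYP-D3(BJ)/def2-SVP in the gas phase. A single-point energy on the same geometry yields a 13.2 kcal/mol barrier in electronic energy above the complex of the two partners at ωB97M-V/def2-TZVP//B3LYP-D3(BJ)/def2-SVP in the gas phase.

What remains is the far side of the path, where the ring is drawn closed. There the same two distances are worth reading again, along with the energy relative to the starting complex: 98% into the stretch of the path in which the bonds change, the electronic energy at B3LYP-D3(BJ)/def2-SVP in the gas phase stands at 73.9 kcal/mol below the complex of the two partners; C9-C8 is 1.57 Å long (bond order 1.02), C5-C6 is 1.66 Å long (0.93).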